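The left side of `COC[N:4]=[N+:9]=[N-:7].CC/[CH:2]=[CH:8]/C>>CC[C@H:2]1[N:4](COC)[N:9]=[N:7][C@@H:8]1C` shows what sits on the reacting atoms. N4 of the azide carries a methoxymethyl group, N9 is the middle nitrogen and N7 is the free terminal nitrogen. In the alkene, C2 carries an ethyl group and C8 a methyl group, and each of the two carbons also holds one hydrogen.

Which bonds change on the way to the right side? N4-C2 and N7-C8 form, and the ring C2, N4, N9, N7, C8 closes with five atoms. C2-C8 drops to a single bond, and N4-N9 drops to a single bond. As drawn, from left to right, this step is a 1,3-dipolar cycloaddition of an azide to an alkene.

What might one forecast for the barrier from the structures alone? The forecaster reasoned that this alkene would be neither electron-poor nor electron-rich enough to narrow the frontier orbital gap with the azide. It reasoned that the approach of the dipole would be harder at both carbon ends. The forecaster thought the methoxymethyl group would do little to polarize the dipole. The forecaster expected a slow reaction. The forecaster concluded that internal disubstitution would put the barrier above that of a terminal alkene.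

And the energy of the finished ring? The forecaster expected the step to release energy but not strongly. It reasoned that the ring would carry some cost and that the azide would give up the stabilization of its dipole. It thought that the two alkyl groups on the ring carbons would add a mild stabilization.

What does the calculation say about the barrier? What follows is electronic energy at ωB97M-V/def2-TZVP on geometries from B3LYP-D3(BJ)/def2-SVP in the gas phase, with each barrier counted from the separated molecules, wherever nothing else is named. The saddle point of this step comes with a barrier of 20.6 kcal/mol in electronic energy above the separated molecules at ωB97M-V/def2-TZVP//B3LYP-D3(BJ)/def2-SVP in the gas phase. The blind forecast of 25.0 kcal/mol for the barrier in electronic energy above the separated molecules at ωB97M-V/def2-TZVP//B3LYP-D3(BJ)/def2-SVP in the gas phase was 4.4 kcal/mol too high.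

How far does that number move when only the energy method changes? Keeping the structures of the saddle point and of the minima on both sides as B3LYP-D3(BJ)/def2-SVP gave them, the barrier in electronic energy above the separated molecules in the gas phase is 13.5 kcal/mol at B3LYP-D3(BJ)/def2-SVP, 23.3 kcal/mol at M06-2X/def2-TZVP, 19.5 kcal/mol at ωB97X-D/6-311+G(d,p), 22.5 kcal/mol at ωB97X-D/def2-TZVP and 20.6 kcal/mol at ωB97M-V/def2-TZVP. One by one, going from B3LYP-D3(BJ)/def2-SVP to M06-2X/def2-TZVP//B3LYP-D3(BJ)/def2-SVP, in electronic energy in the gas phase, raises the barrier, counted from the separated molecules, by 9.8 kcal/mol. Next, going from B3LYP-D3(BJ)/def2-SVP to ωB97X-D/def2-TZVP//B3LYP-D3(BJ)/def2-SVP, in electronic energy in the gas phase, raises the barrier, counted from the separated molecules, by 9.0 kcal/mol. Likewise, going from B3LYP-D3(BJ)/def2-SVP to ωB97X-D/6-311+G(d,p)//B3LYP-D3(BJ)/def2-SVP, in electronic energy in the gas phase, raises the barrier, counted from the separated molecules, by 6.0 kcal/mol.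

Where does the step lead? The ring closure brings a reaction energy that comes to -30.4 kcal/mol in electronic energy between the minima at the two ends of the path at ωB97M-V/def2-TZVP//B3LYP-D3(BJ)/def2-SVP in the gas phase. The same path shows a reaction energy that comes to -26.3 kcal/mol in electronic energy between the minima at the two ends of the path at B3LYP-D3(BJ)/def2-SVP in the gas phase. The relaxed molecules show a reaction energy that comes to -34.5 kcal/mol in electronic energy between the separate, relaxed molecules of the two sides at ωB97M-V/def2-TZVP//B3LYP-D3(BJ)/def2-SVP in the gas phase. The blind forecast of -20.0 kcal/mol for the reaction energy in electronic energy between the separate, relaxed molecules of the two sides at ωB97M-V/def2-TZVP//B3LYP-D3(BJ)/def2-SVP in the gas phase was 14.5 kcal/mol too high.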